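`[H]/N=[C:4](O)\[N+:6](N)=[C-:7]\C`

C4-C7 to make, C4-N6 to break, in `[H]/N=[C:4](O)\[N+:6](N)=[C-:7]\C>>[H]/N=[C:4](O)\[C:7](C)=[N:6]\N`. A carbon-carbon bond forms and a carbon-nitrogen bond breaks: this step and the other members of its class, steps that start from one molecule, taken from a public data set and computed anew, share this pattern of bonds. Of a structure only the changing bonds, and which of them have an atom in common, decide on membership; 10 non-hydrogen atoms is the largest member's size. The reactant is an open chain of seven non-hydrogen atoms, with no ring anywhere in the drawing. C4 has three partners: an imine nitrogen that carries a hydrogen, joined by a double bond; a hydroxyl group; and N6, joined by a single bond. N6 carries the formal plus charge and also has three partners: C4, a terminal amino nitrogen, and C7 through a double bond. C7 next door carries the formal minus charge, and its one other partner is a methyl group, with no hydrogen on C7 itself. Overall the molecule is neutral, with opposite charges on two adjacent atoms. Note to self: the two changing bonds share C4, and N6 and C7 are already bonded in the reactant, so C4 shifts between adjacent atoms. New in the product, another open chain: C4 is bonded to C7 by a single bond, C7 carries C4 beside its methyl group, N6 has just two partners, C7 and the amino nitrogen, and neither atom bears a formal charge. On geometries from B3LYP-D3(BJ)/def2-SVP throughout: electronic energies in the gas phase, with barriers from the minimum at the reactant end of the path. From B3LYP/def2-SVP to B3LYP-D3(BJ)/def2-SVP this step's barrier goes from 29.9 kcal/mol to 30.0 kcal/mol: by +0.1 kcal/mol. Eight of ten of the 155 steps of its class computed alike show a move between -0.3 kcal/mol and +0.8 kcal/mol, with a median of +0.3 kcal/mol: this step lies inside that span. In the median the class hardly moves, by +0.3 kcal/mol: what matters is the allowance; for a next step computed alike expect the barrier at B3LYP-D3(BJ)/def2-SVP within 0.6 kcal/mol of its barrier at B3LYP/def2-SVP plus the class's median: in the class itself that held for eight of ten or more of the steps. If nothing is added, this step's barrier at B3LYP/def2-SVP is 0.1 kcal/mol off the one at B3LYP-D3(BJ)/def2-SVP; adding the median gives 30.2 kcal/mol and leaves 0.2 kcal/mol: within the allowance; here the barrier at B3LYP/def2-SVP taken as it is lies nearer than the sum. This step is one of the 155 steps counted.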